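`C[C:5]#[CH:2].Fc1ccccc1[S:9][OH:6]`

C2-H6 and C5-S9 have to form and O6-H6 has to break to get across `C[C:5]#[CH:2].Fc1ccccc1[S:9][OH:6]>>C[C:5](=[CH2:2])[S@:9](c1ccccc1F)=[O:6]`. The step drawn here, read from left to right, is a syn addition of a sulfenic acid to an alkyne over five centres, giving the vinyl sulfoxide.

On the left stand two molecules. The alkyne `[CH:2]#[C:5]C` is propyne: C2 is its end carbon and carries one hydrogen, and C5 is its inner carbon and carries a methyl group. The sulfenic acid `[OH:6][S:9]c1ccccc1F` has S9 bound to an aryl ring and to O6, and H6 stands on O6. The aryl ring is a benzene ring with a fluorine on the carbon next to the one that bears S9. On the right stands one molecule, the vinyl sulfoxide `[CH2:2]=[C:5](C)[S@@:9](=[O:6])c1ccccc1F`. H6 passes from O6 to C2, and C2 becomes a methylene end with two hydrogens. C5 now bears the methyl group, C2 and S9. The C2-C5 triple bond of the alkyne is drawn as a double bond in the product. S9 now bears three atoms: C5, the ring carbon and O6, which is drawn with a double bond to sulfur and carries no hydrogen. The product drawing gives S9 a defined configuration.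

Each reaction energy is taken between the separate, relaxed molecules of the two sides; all energies are electronic energies in the gas phase; the two levels differ in how the energy is computed, not in the structures: the geometries are those of B3LYP-D3(BJ)/def2-SVP. This step's reaction energy is -25.4 kcal/mol at M06-2X/def2-TZVP and -29.0 kcal/mol at ωB97M-V/def2-TZVP: the reaction energy shifts by -3.6 kcal/mol. Over 339 counted steps of this class, shifts run from -3.4 kcal/mol to -2.5 kcal/mol in eight cases of ten, with a median of -2.9 kcal/mol; this step is among those counted and lies under that span. For a further step of this class, its reaction energy at M06-2X/def2-TZVP less 2.9 kcal/mol stands for the one at ωB97M-V/def2-TZVP, allowing 0.5 kcal/mol, as far as that span reaches from the median; the margin tells how well the one level can stand in for the other in this class, not how accurate either is. For this step the rule yields -25.4 kcal/mol less 2.9 kcal/mol, that is -28.3 kcal/mol; the value computed at ωB97M-V/def2-TZVP is -29.0 kcal/mol; the difference, 0.7 kcal/mol, is outside the margin; without the median shift the two values lie 3.6 kcal/mol apart.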